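`C/[CH:4]=[N+:1](/C)[O-:5].C/[CH:7]=[CH:2]/C>>C[C@H:4]1[N:1](C)[O:5][C@@H:2](C)[C@@H:7]1C`

`C/[CH:4]=[N+:1](/C)[O-:5].C/[CH:7]=[CH:2]/CO>>C[C@@H:4]1[N:1](C)[O:5][C@H:2](CO)[C@H:7]1C`

Taken from left to right as drawn, each of the two reactions is a 1,3-dipolar cycloaddition of a nitrone to an alkene.

The methyl member and the hydroxymethyl member share one left-hand molecule, the nitrone: C4 bears a methyl group and a hydrogen and is doubly bonded to N1, and N1 bears a methyl group, a formal positive charge and O5, which carries a formal negative charge. The other left-hand molecule is an alkene with the double bond C7-C2, and C7 bears a methyl group. On the right-hand side of each reaction stands one neutral molecule, a saturated ring of five atoms: C4, N1, O5, C2 and C7. The bonds C4-C7 and O5-C2 are new there. C4-N1 drops to a single bond, and C7-C2 drops to a single bond. The one group that is changed is the group on C2: a methyl group in the methyl member, a hydroxymethyl group in the hydroxymethyl member. On both sides of each reaction this group sits directly on C2, an atom whose bonds change. The hydroxyl oxygen of the hydroxymethyl group lies one carbon away from C2.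

Neither the kind of energy nor the level changes: each number is an electronic reaction energy at B3LYP-D3(BJ)/def2-SVP; the same structures, those optimised in the gas phase, are used in both media; lower means further towards the negative; at 1.0 kcal/mol or less apart, two reaction energies are too close to call; either member's reaction energy is a difference between the separate, relaxed molecules of the two sides: right-hand side less left-hand side.

The methyl member's reaction energy in the gas phase amounts to -28.8 kcal/mol, the hydroxymethyl member's to -35.0 kcal/mol; the hydroxymethyl member's reaction energy is the lower of the two, by 6.2 kcal/mol.

In a conductor-like polarizable continuum model of toluene the methyl member shows a reaction energy of -27.0 kcal/mol, the hydroxymethyl member one of -31.8 kcal/mol: a difference of 4.8 kcal/mol, and the hydroxymethyl member lies lower.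

Subtracting the methyl member's reaction energy from the hydroxymethyl member's gives the energy of a formal exchange: the hydroxymethyl member's reaction forwards, the methyl member's backwards.

The shifts from the gas phase to the conductor-like model of toluene are +1.8 kcal/mol (the methyl member) and +3.2 kcal/mol (the hydroxymethyl member); the difference between the two changes by 1.4 kcal/mol, from -6.2 kcal/mol to -4.8 kcal/mol.

In this class, where 542 pairs of 654 reactions are counted, the median shift of a reaction energy is 2.2 kcal/mol in size, the median change of a difference 0.4 kcal/mol; eight in ten differences change by 0.8 kcal/mol or less; ranking is possible in the gas phase for 389 pairs: in the conductor-like model of toluene the ranking comes out the same in 359, opposite in none, too close to call in 30; the pairs counted for the class include this pair.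

On a further pair from this class, the difference in the gas phase is kept as the estimate in the conductor-like model of toluene, with 0.8 kcal/mol either way covering eight cases out of ten; in 359 of the 389 ranked pairs the lower member stays the same; one reaction energy alone shifts by 2.2 kcal/mol in the median, at least double the 0.4 kcal/mol of a difference; what is measured is the change of medium, not the error of the continuum model.

Carried over unchanged, this pair's difference would be off by 1.4 kcal/mol, outside the 0.8 kcal/mol allowed; the ranking is the same both times: the hydroxymethyl member lies lower in the gas phase and in the conductor-like model of toluene.

How often such an estimate holds was counted on some computed cases of the class; for further cases it may hold less often.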